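`c1coc(C[C:2](=[O:3])[CH2:7][SiH3:1])c1`

The carbonyl carbon C2 of the ketone `c1coc(C[C:2](=[O:3])[CH2:7][SiH3:1])c1` carries two carbon substituents: on one side a methylene group that links it to a furan ring, on the other the methylene carbon C7, which bears the silyl group centred on Si1. Three hydrogens sit on Si1. The carbonyl oxygen O3 has C2 as its only partner. The linking methylene is attached at the ring carbon next to the ring oxygen. The furan ring has five atoms, one of them oxygen. On the product side stands `c1coc(C[C:2]([O:3][SiH3:1])=[CH2:7])c1`, a silyl enol ether and an isomer of the ketone. Neither structure carries a formal charge. The step drawn here, read from left to right, is a 1,3-shift of a silyl group from carbon to oxygen. The new bond on the product side is Si1-O3, and the bond that is gone is Si1-C7. C7-C2 rises to a double bond. C2-O3 drops to a single bond. In the product, C7 is a methylene end with two hydrogens and C2 as its only heavy partner. O3 links C2 and Si1. The two levels differ in how the energy is computed, not in the structures: the geometries are those of B3LYP-D3(BJ)/def2-SVP; by reaction energy is meant the difference between the reactant and the product, each at its lowest located minimum; all energies are electronic energies in the gas phase. This step's reaction energy reads -3.6 kcal/mol at B3LYP-D3(BJ)/def2-SVP and -6.7 kcal/mol at B3LYP-D3(BJ)/def2-TZVP: the reaction energy shifts by -3.1 kcal/mol. Among the 203 steps counted for this class, the same change of level shifts the reaction energy by -2.5 kcal/mol in the median, by -3.3 kcal/mol to -1.8 kcal/mol in eight of ten; this step is among those counted and lies inside that span. For a further step in this class, take 2.5 kcal/mol off the value at B3LYP-D3(BJ)/def2-SVP, and the result estimates that step's reaction energy at B3LYP-D3(BJ)/def2-TZVP, usually to within 0.8 kcal/mol, that span's farthest reach from its median; the margin is on the shift between the two levels alone, not on how accurate either level is. For this step the rule yields -3.6 kcal/mol less 2.5 kcal/mol, that is -6.1 kcal/mol; the value computed at B3LYP-D3(BJ)/def2-TZVP is -6.7 kcal/mol; the difference, 0.6 kcal/mol, is inside the margin.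

How often such an estimate holds was counted on some computed cases of the class; for further cases it may hold less often.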